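`C[C:3]1=[CH:2][C@@H:7](F)[O:5]1>>C[C:3](/[CH:2]=[CH:7]\F)=[O:5]`

`C[C:3]1=[CH:2][C@@H:7](OC(F)(F)F)[O:5]1>>C[C:3](/[CH:2]=[CH:7]\OC(F)(F)F)=[O:5]`

Taken from left to right as drawn, each of the two reactions is a four-electron ring opening of a 2H-oxete.

The fluoro member and the trifluoromethoxy member share one skeleton and one drawn set of bond changes. Each left-hand side is a four-membered ring. Its atoms are O5, C3, C2 and C7: O5 is single-bonded to C3 and to C7, C3 and C2 share a double bond, and C2 and C7 share a single bond. C3 carries a methyl group, and C7 carries one hydrogen and the varied group. Each right-hand side is an open chain, a methyl ketone with C3 as its carbonyl carbon and an alkene unit made of C2 and C7. The ring is gone: O5-C7 breaks, leaving O5 on C3 alone. O5-C3 rises to a double bond, C2-C7 rises to a double bond, and C3-C2 drops to a single bond. The one group changed sits on C7: a fluorine atom in the fluoro member, and a trifluoromethoxy group, bound to C7 through its own oxygen, in the trifluoromethoxy member. On the left-hand side, C7 is an end of the O5-C7 bond that is lost. On the right-hand side, the group is still on C7, now an end of the C2-C7 double bond. So on both sides it stands directly on an atom whose bonds change.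

Neither the kind of energy nor the medium changes: each number is an electronic reaction energy in the gas phase; at neither level is a structure relaxed again: reactants and products stand as optimised at B3LYP-D3(BJ)/def2-SVP; reaction energies are ranked with their signs, the more negative being the lower, and not ranked at 1.0 kcal/mol or less apart; right-hand side less left-hand side, taken between the reactant and the product, each at its lowest located minimum: that is either member's reaction energy.

For the reaction energy at B3LYP-D3(BJ)/def2-SVP the calculation returns -23.9 kcal/mol for the fluoro member and -24.3 kcal/mol for the trifluoromethoxy member: too close to call, the difference being 0.4 kcal/mol.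

Taken at B3LYP-D3(BJ)/def2-TZVP, the reaction energy is -24.3 kcal/mol in the fluoro member's case and -25.8 kcal/mol in the trifluoromethoxy member's: the trifluoromethoxy member is lower in reaction energy by 1.5 kcal/mol.

On paper, the trifluoromethoxy member's reaction forwards and the fluoro member's backwards add up to an exchange, whose energy is the trifluoromethoxy member's reaction energy less the fluoro member's.

Putting B3LYP-D3(BJ)/def2-TZVP in place of B3LYP-D3(BJ)/def2-SVP shifts the fluoro member's reaction energy by -0.4 kcal/mol and the trifluoromethoxy member's by -1.5 kcal/mol; the difference reads -0.4 kcal/mol at B3LYP-D3(BJ)/def2-SVP and -1.5 kcal/mol at B3LYP-D3(BJ)/def2-TZVP and so changes by 1.1 kcal/mol.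

For 368 counted pairs from 264 reactions of the class, a pair's difference changes by a median of 0.6 kcal/mol, against 0.9 kcal/mol for a reaction energy alone, both as sizes; in eight pairs out of ten the change is 1.2 kcal/mol or less; a lower member is named at B3LYP-D3(BJ)/def2-SVP in 303 pairs; at B3LYP-D3(BJ)/def2-TZVP that member stays lower in 286, gives way in none, and the call is too close in 17; the pairs counted for the class include this pair.

Given a further pair from this class, take the difference as it stands at B3LYP-D3(BJ)/def2-SVP and use that value at B3LYP-D3(BJ)/def2-TZVP: eight pairs out of ten stay within 1.2 kcal/mol; the lower member stays the lower in 286 of 303 pairs that can be ranked; for a single reaction energy the median shift is 0.9 kcal/mol: above a difference's 0.6 kcal/mol, yet under twice that; the counts compare one setting with the other and give no verdict on either level.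

This pair: a change of 1.1 kcal/mol in the difference, within the 1.2 kcal/mol that covers eight pairs in ten; no ranking can be given at B3LYP-D3(BJ)/def2-SVP; at B3LYP-D3(BJ)/def2-TZVP the trifluoromethoxy member is the lower.

How often such an estimate holds was counted on some computed cases of the class; for further cases it may hold less often.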